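In `C=CC[N+:8](=[CH2:7])[O-:3].CC(=O)[C:2]#[CH:5]>>C=CC[N:8]1[CH2:7][C:2](C(C)=O)=[CH:5][O:3]1` no bond has to be broken outright, and two have to be made: C7-C2 and O3-C5. The step drawn here, read from left to right, is a 1,3-dipolar cycloaddition of a nitrone to an alkyne. One reactant, `C=CC[N+:8](=[CH2:7])[O-:3]`, is the nitrone. Its methylene carbon C7 is double-bonded to N8, and N8 also carries O3 and an allyl group. As drawn, N8 bears the formal positive charge and O3 the formal negative charge. The allyl group has its own terminal carbon-carbon double bond, which lies outside the reacting atoms and stands unchanged in the product. The other reactant, `[CH:5]#[C:2]C(C)=O`, is a terminal alkyne with a triple bond between C2 and C5. C5 bears one hydrogen. C2 bears an acetyl group, attached through its carbonyl carbon. The two molecules join end to end: the methylene carbon C7 bonds to the acetyl-bearing C2, and the oxygen O3 bonds to the hydrogen-bearing C5. At the saddle point the reacting atoms N8, C7, C2, C5 and O3 form a ring of five atoms. Two bonds among these atoms differ in order across the arrow. C7-N8 drops to a single bond. C2-C5 goes from a triple bond to a double bond. N8-O3 is drawn as a single bond on both sides. The product `C=CCN1CC(C(C)=O)=CO1` is a neutral five-membered ring holding nitrogen and oxygen side by side. Its new carbon-carbon double bond carries the acetyl group at one end and the hydrogen at the other, and the formal charges are gone. Geometries from B3LYP-D3(BJ)/def2-SVP; on them electronic energies in the gas phase, barriers from the complex of the two partners. From the separated molecules this step's barrier at B3LYP-D3(BJ)/def2-SVP reads 1.3 kcal/mol; they first bind to a complex 8.9 kcal/mol below them, and from that complex the barriers here are counted. The depth of the complex is no sharp number here: in a double-zeta basis close partners borrow each other's basis functions, and that lowers both the complex and the transition state by a few kcal/mol against the separated molecules. The barrier of this step: 10.2 kcal/mol at B3LYP-D3(BJ)/def2-SVP; 12.9 kcal/mol at ωB97M-V/def2-TZVP; the move, +2.7 kcal/mol. The class's own record, 230 steps computed alike: a median move of +2.4 kcal/mol, eight of ten from +0.8 kcal/mol to +3.4 kcal/mol: this step lies inside that span. A next step of this class computed alike: its barrier at B3LYP-D3(BJ)/def2-SVP plus the class's median, give or take 1.6 kcal/mol, is what to expect at ωB97M-V/def2-TZVP: it held in eight of ten or more of these steps. For this step too the sum came within the allowance: 12.6 kcal/mol, 0.3 kcal/mol from its barrier at ωB97M-V/def2-TZVP; with nothing added the two barriers lie 2.7 kcal/mol apart; this step is one of the 230 steps counted.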